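`[CH:5]#[N+:3][NH-:2].COC[C:6](C(=O)OC)=[CH2:4]`

Let us put the bonds on the board. C5-C6 forms and N2-C4 forms; those are the two new bonds. The three-atom partner is `[CH:5]#[N+:3][NH-:2]`, a chain that runs C5, N3, N2, with a formal positive charge on N3 and a formal negative charge on N2. The alkene is `COC[C:6](C(=O)OC)=[CH2:4]`. C4 is its methylene end, and C6 carries both the methyl ester group and the methoxymethyl group. Joined at both ends, the two give `COC[C@:6]1(C(=O)OC)[CH:5]=[N:3][NH:2][CH2:4]1`, a five-membered ring in which C6 has become a carbon with four carbon neighbours.

As drawn, C5-N3 drops to a double bond and C6-C4 drops to a single bond. At the transition state the reacting atoms form a ring of five atoms, with the ester carbonyl group in the s-trans arrangement relative to the alkene's double bond.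

What do we want to know as we walk along the path? How long are the two new contacts at each place where we stop, and what are their bond orders? Where on the path does the transition state lie? How high is the barrier? Is there any stop on the way between the two ends?

We need two conventions for that. On the bonding side, the charges are IAO charges and the bond orders are of Wiberg's kind, in the IAO basis. On the energy side, what follows is electronic energy at B3LYP-D3(BJ)/def2-SVP in the gas phase wherever nothing else is named, with each barrier counted from the complex of the two partners.

Now we walk from the reactant end. We stop on the way up and look at the two gaps, the one between C5 and C6 and the one between N2 and C4. There, 25% into the stretch of the path in which the bonds change, the electronic energy at B3LYP-D3(BJ)/def2-SVP in the gas phase stands at 7.5 kcal/mol above the complex of the two partners; C5-C6 is 2.57 Å long (bond order 0.10), N2-C4 is 2.43 Å long (0.16).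

Where is the top from here? According to the calculation, the transition state lies at 39% of the stretch of the path in which the bonds change. Set against the whole course of the bond changes, judged by how far the bond changes have come, the transition state is early. For the height of that top the path's own level gives a barrier of 8.8 kcal/mol in electronic energy above the complex of the two partners at B3LYP-D3(BJ)/def2-SVP in the gas phase. A single-point energy on the same geometries gives a barrier of 9.5 kcal/mol in electronic energy above the complex of the two partners at ωB97M-V/def2-TZVP//B3LYP-D3(BJ)/def2-SVP in the gas phase.

Beyond the top we keep our eyes on the same two contacts and ask where each one passes the midpoint of its change. For the carbon-carbon contact, C5-C6 reaches half of its change at 60% of the stretch of the path in which the bonds change. For the nitrogen-carbon contact, N2-C4 reaches half of its change at 54% of that stretch.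

Does the system rest anywhere in between? Computed from end to end, the path has a single stage.

We make one further stop, on the product side, where the ring is closing, and we look at the same two lengths and bond orders and at the energy. At this stop, 77% into the stretch of the path in which the bonds change, the electronic energy at B3LYP-D3(BJ)/def2-SVP in the gas phase stands at 14.6 kcal/mol below the complex of the two partners; C5-C6 is 1.95 Å long (bond order 0.69), N2-C4 is 1.81 Å long (0.79).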